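In the step `CC[C:6]#[N+:3][CH-:8]/[CH:1]=[C:9](/C)[CH3:2]>>CC/[CH:6]=[N:3]/[CH:8]=[CH:1]\[C:9](C)=[CH2:2]`, an ethyl group sits on the nitrile carbon C6, and C9, the far carbon of the vinyl group, carries two methyl groups, of which C2 is the one holding H2. The chain of heavy atoms between the two reacting carbons runs from C6 through N3, C8, C1 and C9 to C2. The H2-C6 bond forms and the H2-C2 bond breaks. In the drawn product, C2-C9 rises to a double bond, C1-C8 rises to a double bond, C9-C1 drops to a single bond, and N3-C6 drops from a triple to a double bond. The step drawn here, read from left to right, is a [1,6] shift of hydrogen from a methyl group, cis to the dipole on the far carbon of the vinyl group, to the nitrile carbon of a C-vinyl nitrile ylide, giving a 2-azatriene.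

The saddle point and the minima on both sides were optimised at B3LYP-D3(BJ)/def2-SVP, and every other level named from here on is a single point on those structures. How high is the barrier at the level that found them, and what reaction energy goes with it? Unless something else is named, barriers are counted from the reactant at its lowest located minimum and given in electronic energy, in the gas phase, at B3LYP-D3(BJ)/def2-SVP. The calculation arrives at a barrier of 13.5 kcal/mol in electronic energy above the reactant at its lowest located minimum at B3LYP-D3(BJ)/def2-SVP in the gas phase. Beside it stands a reaction energy of -23.4 kcal/mol in electronic energy between the reactant and the product, each at its lowest located minimum at B3LYP-D3(BJ)/def2-SVP in the gas phase.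

What becomes of these numbers at B3LYP/def2-SVP, on the same basis set? Computed on those structures, the step has a barrier of 16.1 kcal/mol in electronic energy above the reactant at its lowest located minimum at B3LYP/def2-SVP//B3LYP-D3(BJ)/def2-SVP in the gas phase. The energy of the whole step comes out as a reaction energy of -21.6 kcal/mol in electronic energy between the reactant and the product, each at its lowest located minimum at B3LYP/def2-SVP//B3LYP-D3(BJ)/def2-SVP in the gas phase. In electronic energy in the gas phase, the change from B3LYP-D3(BJ)/def2-SVP to B3LYP/def2-SVP//B3LYP-D3(BJ)/def2-SVP raises the barrier, counted from the reactant at its lowest located minimum, by 2.6 kcal/mol.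

How does the step look with another functional on that basis set, ωB97X-D/def2-SVP? Here the saddle point lies at a barrier of 13.6 kcal/mol in electronic energy above the reactant at its lowest located minimum at ωB97X-D/def2-SVP//B3LYP-D3(BJ)/def2-SVP in the gas phase. The two ends of the step are separated by a reaction energy of -25.0 kcal/mol in electronic energy between the reactant and the product, each at its lowest located minimum at ωB97X-D/def2-SVP//B3LYP-D3(BJ)/def2-SVP in the gas phase. In electronic energy in the gas phase, the change from B3LYP-D3(BJ)/def2-SVP to ωB97X-D/def2-SVP//B3LYP-D3(BJ)/def2-SVP moves the barrier, counted from the reactant at its lowest located minimum, by 0.1 kcal/mol: the two values count as about the same.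

What happens when that functional keeps its name and the basis set changes? With ωB97X-D/6-311+G(d,p), the step has a barrier of 14.5 kcal/mol in electronic energy above the reactant at its lowest located minimum at ωB97X-D/6-311+G(d,p)//B3LYP-D3(BJ)/def2-SVP in the gas phase. Its companion value is a reaction energy of -25.9 kcal/mol in electronic energy between the reactant and the product, each at its lowest located minimum at ωB97X-D/6-311+G(d,p)//B3LYP-D3(BJ)/def2-SVP in the gas phase.

And with the third basis set, ωB97X-D/def2-TZVP? The same structures now yield a barrier of 15.3 kcal/mol in electronic energy above the reactant at its lowest located minimum at ωB97X-D/def2-TZVP//B3LYP-D3(BJ)/def2-SVP in the gas phase. The two minima stand apart by a reaction energy of -25.3 kcal/mol in electronic energy between the reactant and the product, each at its lowest located minimum at ωB97X-D/def2-TZVP//B3LYP-D3(BJ)/def2-SVP in the gas phase. In electronic energy in the gas phase, the change from B3LYP-D3(BJ)/def2-SVP to ωB97X-D/def2-TZVP//B3LYP-D3(BJ)/def2-SVP raises the barrier, counted from the reactant at its lowest located minimum, by 1.8 kcal/mol.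

One level remains, which keeps that basis set and changes the functional. What does ωB97M-V/def2-TZVP assign to this saddle point? Its answer is a barrier of 15.8 kcal/mol in electronic energy above the reactant at its lowest located minimum at ωB97M-V/def2-TZVP//B3LYP-D3(BJ)/def2-SVP in the gas phase. For the step as a whole it has a reaction energy of -27.3 kcal/mol in electronic energy between the reactant and the product, each at its lowest located minimum at ωB97M-V/def2-TZVP//B3LYP-D3(BJ)/def2-SVP in the gas phase. In electronic energy in the gas phase, the change from B3LYP-D3(BJ)/def2-SVP to ωB97M-V/def2-TZVP//B3LYP-D3(BJ)/def2-SVP raises the barrier, counted from the reactant at its lowest located minimum, by 2.3 kcal/mol.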